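`C/[CH:6]=[CH:3]/[CH:2]=[CH:7]/Cl.O=C/[CH:8]=[CH:9]/Cl>>C[C@@H:6]1[CH:3]=[CH:2][C@H:7](Cl)[C@H:9](Cl)[C@H:8]1C=O`

`CO/[CH:7]=[CH:2]/[CH:3]=[CH:6]/C.O=C/[CH:8]=[CH:9]/Cl>>CO[C@H:7]1[CH:2]=[CH:3][C@@H:6](C)[C@H:8](C=O)[C@H:9]1Cl`

As drawn, from left to right, either reaction is a Diels-Alder reaction.

Same in the chloro member and the methoxy member: the dienophile, an alkene with a formyl group on C8 and a chlorine on C9, and a diene chain running C6, C3, C2, C7 with a methyl group on C6. Two bonds form in each, C6-C8 and C7-C9, and no bond breaks. C6-C3, C2-C7 and C8-C9 each drop to a single bond; C3-C2 rises to a double bond. The one thing changed is the group on C7: a chlorine in the chloro member, a methoxy group, bonded through its oxygen, in the methoxy member. C7 is a diene end and gains a bond in the reaction, so the varied group sits directly on a reacting atom, at the other end of the diene from the methyl group. Each product is a six-membered ring, a cyclohexene with its ring double bond at C3-C2. Around the ring, C6 bears the methyl group, C8 the formyl group, C9 a chlorine and C7 the varied group. The chloro member's product therefore has chlorines on the neighbouring carbons C7 and C9; the methoxy member's has the methoxy group on C7 beside the chlorine on C9. All four of these ring carbons are stereocentres as drawn.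

One set of geometries, from the gas phase, serves both media; no lower barrier is named where the two lie within 1.0 kcal/mol; either member's barrier starts from the separated molecules; every barrier below is an electronic energy at B3LYP-D3(BJ)/def2-SVP.

The chloro member comes to a barrier of 11.3 kcal/mol in the gas phase, the methoxy member to one of 12.3 kcal/mol: the two lie 1.0 kcal/mol apart, too close to call.

The chloro member's barrier stands at 11.8 kcal/mol and the methoxy member's at 13.0 kcal/mol in a conductor-like polarizable continuum model of toluene: the two lie 1.2 kcal/mol apart, and the chloro member has the lower barrier.

With the change of medium the chloro member's barrier moves by +0.5 kcal/mol and the methoxy member's by +0.7 kcal/mol; the methoxy member's barrier less the chloro member's makes a gap of +1.0 kcal/mol before the change and of +1.2 kcal/mol after, a move of 0.2 kcal/mol.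

With 3,493 pairs of 3,736 reactions of this class counted, by size, the median move is 0.4 kcal/mol for a barrier and 0.2 kcal/mol for a gap, and eight gaps of ten move by 0.5 kcal/mol or less; where the gap is called in the gas phase, in 2,041 pairs, the order holds in the conductor-like model of toluene in 1,891, turns in none and is too close to call in 150; this pair is one of those counted.

Should a further pair of this class come up, the gap in the gas phase stands for the gap in the conductor-like model of toluene, give or take 0.5 kcal/mol in eight cases of ten; a single barrier is another matter: its median move, 0.4 kcal/mol, is at least twice the gap's, 0.2 kcal/mol; none of these numbers says how accurate the continuum model is.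

This pair's own move of the gap, 0.2 kcal/mol, lies within the 0.5 kcal/mol of eight in ten; the order of the two is too close to call in the gas phase and called in the conductor-like model of toluene, with the chloro member the lower.

How often such an estimate holds was counted on some computed cases of the class; for further cases it may hold less often.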